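Read the left side of `O=C(C(F)(F)F)/[CH:4]=[S+:7]/[O-:1].COC(=O)C[C:3]#[CH:2]>>COC(=O)C[C:3]1=[CH:2][C@H:4](C(=O)C(F)(F)F)[S:7][O:1]1` first. C4 bears a hydrogen and a carbonyl group that ends in a trifluoromethyl group, and a double bond joins C4 to S7. S7 has a formal positive charge and carries O1, which has a formal negative charge. In the other molecule, C2 is the alkyne end that bears a hydrogen, while C3 bears a methylene group that leads on to the methyl ester group.

As drawn, from left to right, this step is a 1,3-dipolar cycloaddition of a sulfine (a thiocarbonyl oxide) to an alkyne. This sulfine has two forms, and this step starts from the one with the larger group on carbon across from the oxygen; its barrier and reaction energy count from that form alone.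

What must change? Two bonds form, C4-C2 and O1-C3, and they close a ring of five atoms in the drawn product. C4-S7 drops to a single bond, and C2-C3 drops from a triple to a double bond.

How high is the pass between the separated molecules and that ring, and how does its height depend on the kind of energy quoted? Energies are given in electronic energy at ωB97M-V/def2-TZVP//B3LYP-D3(BJ)/def2-SVP in the gas phase and a barrier is counted from the separated molecules, unless something else is named. On this footing, the step has a 19.7 kcal/mol barrier at ωB97M-V/def2-TZVP//B3LYP-D3(BJ)/def2-SVP in the gas phase, in electronic energy, above the separated molecules.

What does zero-point energy do to that figure? The step now shows a 20.8 kcal/mol barrier at ωB97M-V/def2-TZVP//B3LYP-D3(BJ)/def2-SVP in the gas phase, in electronic energy with zero-point energy, above the separated molecules. Seen as a shift, the barrier, counted from the separated molecules, rises by 1.1 kcal/mol when electronic energy with zero-point energy takes the place of electronic energy at B3LYP-D3(BJ)/def2-SVP in the gas phase.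

And enthalpy? Here the step shows a 20.3 kcal/mol barrier at ωB97M-V/def2-TZVP//B3LYP-D3(BJ)/def2-SVP in the gas phase, in enthalpy, above the separated molecules. As for the shift, the barrier, counted from the separated molecules, moves by 0.6 kcal/mol when enthalpy takes the place of electronic energy at B3LYP-D3(BJ)/def2-SVP in the gas phase: the two values count as about the same.

The next scale is the one that fixes the rate constant of the step: the gap between the transition state and the starting molecules.

Where does the barrier stand on that scale? With harmonic vibrations, the calculation gives a 34.5 kcal/mol barrier at ωB97M-V/def2-TZVP//B3LYP-D3(BJ)/def2-SVP in the gas phase, in free energy (harmonic, 1 atm), above the separated molecules. Measured as a shift, the barrier, counted from the separated molecules, rises by 14.8 kcal/mol when free energy (harmonic, 1 atm) takes the place of electronic energy at B3LYP-D3(BJ)/def2-SVP in the gas phase.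

Does the treatment of the low modes change this? After Grimme, the step has a 35.3 kcal/mol barrier at ωB97M-V/def2-TZVP//B3LYP-D3(BJ)/def2-SVP in the gas phase, in free energy (low modes after Grimme, 1 atm), above the separated molecules.

The standard state is the remaining choice on this route. The harmonic treatment then comes to a 32.6 kcal/mol barrier at ωB97M-V/def2-TZVP//B3LYP-D3(BJ)/def2-SVP in the gas phase, in free energy (harmonic, 1 M), above the separated molecules. The treatment after Grimme comes to a 33.4 kcal/mol barrier at ωB97M-V/def2-TZVP//B3LYP-D3(BJ)/def2-SVP in the gas phase, in free energy (low modes after Grimme, 1 M), above the separated molecules.

Where does the step lead, once the ring has closed? The step has a reaction energy of -47.8 kcal/mol at ωB97M-V/def2-TZVP//B3LYP-D3(BJ)/def2-SVP in the gas phase, in electronic energy, between the minima at the two ends of the path. It also has a reaction energy of -53.7 kcal/mol at B3LYP-D3(BJ)/def2-SVP in the gas phase, in electronic energy, between the minima at the two ends of the path.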